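`C[Si](C)(C)/[CH:6]=[CH:1]\[CH2:9][O:3][CH:4]=[CH2:5]>>C[Si](C)(C)[C@H:6]([CH2:5][CH:4]=[O:3])[CH:1]=[CH2:9]`

`Cl/[CH:6]=[CH:1]\[CH2:9][O:3][CH:4]=[CH2:5]>>Cl[C@H:6]([CH2:5][CH:4]=[O:3])[CH:1]=[CH2:9]`

Each of the two reactions drawn here, read from left to right, is a Claisen-type [3,3]-sigmatropic rearrangement of an allyl vinyl or allyl aryl ether, sulfide or amine.

Both reactions share one chain of six atoms, C6, C1, C9, O3, C4 and C5, and one set of bond changes. Each reactant is an allyl vinyl ether: O3 joins the allyl unit at its methylene carbon C9 and the vinyl unit at C4, with double bonds at C1-C6 and C4-C5. In both reactions the new bond C5-C6 forms and the O3-C9 bond breaks. C4-O3 and C9-C1 each rise to a double bond, while C5-C4 and C1-C6 each drop to a single bond. The reactions differ in one group, the one on C6. In the trimethylsilyl member, C6 bears a trimethylsilyl group, attached through silicon; in the chloro member, it bears a chlorine atom. C6 is an atom that gains a bond, so the changed group sits directly on a reacting atom. Each product is an open-chain aldehyde. Its C6 carries a hydrogen, the changed group, a vinyl unit made up of C1 and C9, and the methylene carbon C5, which is bonded to the aldehyde carbon C4 with its oxygen O3.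

Either member's barrier starts from the reactant at its lowest located minimum; the energies at both levels rest on the geometries optimised at B3LYP-D3(BJ)/def2-SVP; the numbers compared are electronic energies in the gas phase; no lower barrier is named where the two lie within 1.0 kcal/mol. At B3LYP/def2-SVP, the trimethylsilyl member has a barrier of 32.7 kcal/mol and the chloro member one of 34.0 kcal/mol, a gap of 1.3 kcal/mol with the trimethylsilyl member as the lower. The trimethylsilyl member's barrier stands at 27.5 kcal/mol and the chloro member's at 30.2 kcal/mol at B3LYP-D3(BJ)/def2-SVP; the trimethylsilyl member's is the lower by 2.7 kcal/mol. From B3LYP/def2-SVP to B3LYP-D3(BJ)/def2-SVP the trimethylsilyl member's barrier moves by -5.2 kcal/mol and the chloro member's by -3.8 kcal/mol; with its sign, as the chloro member's barrier less the trimethylsilyl member's, the gap reads +1.3 kcal/mol and then +2.7 kcal/mol: a move of 1.4 kcal/mol. Across 1,500 counted pairs of 1,538 reactions in this class, the same change of level moves a barrier by 3.3 kcal/mol in the median and a pair's gap by 0.5 kcal/mol, sizes without sign; eight of ten gaps move by 1.0 kcal/mol or less; among the 877 pairs with a called gap at B3LYP/def2-SVP the order is the same at B3LYP-D3(BJ)/def2-SVP for 732, the other way round for none and too close to call for 145; the count takes in this pair too. For a further pair of this class, the gap at B3LYP-D3(BJ)/def2-SVP is usually found within 1.0 kcal/mol of the gap at B3LYP/def2-SVP; the barriers themselves move at least twice as far: 3.3 kcal/mol in the median against 0.5 kcal/mol; these numbers are on the change of level alone, not on how true either level is. The gap of this pair moves by 1.4 kcal/mol, which lies beyond the 1.0 kcal/mol that covers eight cases of ten; the pair's order holds: the trimethylsilyl member has the lower barrier at B3LYP/def2-SVP and at B3LYP-D3(BJ)/def2-SVP.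

How often such an estimate holds was counted on some computed cases of the class; for further cases it may hold less often.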